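I start from the drawing, `C[C:1]#[CH:5].CC(C)(C)[S:3][OH:7]>>CC(C)(C)[S@:3](/[CH:5]=[CH:1]/C)=[O:7]`. On the alkyne, C1 carries a methyl group and C5 carries a plain hydrogen at the end of the chain. On the other partner, S3 carries a tert-butyl group and O7, and O7 carries H7. In the product, S3 is bonded to C5 and still holds its tert-butyl group, while H7 has landed on C1, next to the methyl group. Two new bonds form, C1-H7 and C5-S3, and O7-H7 breaks. C1-C5 is drawn triple on the left and double on the right, and S3-O7 goes from single to double.

As drawn, from left to right, this step is a syn addition of a sulfenic acid to an alkyne over five centres, giving the vinyl sulfoxide.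

The saddle point and the minima on both sides were optimised at B3LYP-D3(BJ)/def2-SVP, and each other level in this text is a single point on those same geometries. As someone who has to decide whether to set up a reaction, I have three questions. How high is the barrier to this step? How far does that number differ from level to level on the same structures? And what about the reaction energy?

For the numbers, what follows is electronic energy at B3LYP-D3(BJ)/def2-SVP in the gas phase, with each barrier counted from the separated molecules, wherever nothing else is named.

I take the shifts before the barriers. Start at the geometry's own level, which carries a dispersion term. At B3LYP-D3(BJ)/def2-SVP, in electronic energy, the D3(BJ) dispersion term lowers the barrier, counted from the separated molecules, by 6.0 kcal/mol. A new functional on the same basis set comes next: from B3LYP-D3(BJ)/def2-SVP to ωB97X-D/def2-SVP//B3LYP-D3(BJ)/def2-SVP the barrier, counted from the separated molecules, rises by 4.5 kcal/mol; both barriers are in electronic energy in the gas phase. Then that new functional goes onto a different basis set: from B3LYP-D3(BJ)/def2-SVP to ωB97X-D/6-311+G(d,p)//B3LYP-D3(BJ)/def2-SVP the barrier, counted from the separated molecules, rises by 8.4 kcal/mol; both barriers are in electronic energy in the gas phase. The remaining two levels share a basis set of their own. For the one of them, from B3LYP-D3(BJ)/def2-SVP to M06-2X/def2-TZVP//B3LYP-D3(BJ)/def2-SVP the barrier, counted from the separated molecules, rises by 6.7 kcal/mol; both barriers are in electronic energy in the gas phase. For the other, from B3LYP-D3(BJ)/def2-SVP to PBE0-D3(BJ)/def2-TZVP//B3LYP-D3(BJ)/def2-SVP the barrier, counted from the separated molecules, falls by 1.6 kcal/mol; both barriers are in electronic energy in the gas phase.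

Now the barriers themselves, in the same order. The calculation starts from an 11.5 kcal/mol barrier at B3LYP-D3(BJ)/def2-SVP in the gas phase, in electronic energy, above the separated molecules. Second in the row stands a 17.5 kcal/mol barrier at B3LYP/def2-SVP//B3LYP-D3(BJ)/def2-SVP in the gas phase, in electronic energy, above the separated molecules. Third comes a 16.0 kcal/mol barrier at ωB97X-D/def2-SVP//B3LYP-D3(BJ)/def2-SVP in the gas phase, in electronic energy, above the separated molecules. The fourth entry is a 19.9 kcal/mol barrier at ωB97X-D/6-311+G(d,p)//B3LYP-D3(BJ)/def2-SVP in the gas phase, in electronic energy, above the separated molecules. The fifth is an 18.2 kcal/mol barrier at M06-2X/def2-TZVP//B3LYP-D3(BJ)/def2-SVP in the gas phase, in electronic energy, above the separated molecules. The row closes with a 9.9 kcal/mol barrier at PBE0-D3(BJ)/def2-TZVP//B3LYP-D3(BJ)/def2-SVP in the gas phase, in electronic energy, above the separated molecules.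

The reaction energies run through the same order of levels. At the head stands a reaction energy of -26.6 kcal/mol at B3LYP-D3(BJ)/def2-SVP in the gas phase, in electronic energy, between the separate, relaxed molecules of the two sides. Second, the calculation has a reaction energy of -20.1 kcal/mol at B3LYP/def2-SVP//B3LYP-D3(BJ)/def2-SVP in the gas phase, in electronic energy, between the separate, relaxed molecules of the two sides. Third comes a reaction energy of -25.8 kcal/mol at ωB97X-D/def2-SVP//B3LYP-D3(BJ)/def2-SVP in the gas phase, in electronic energy, between the separate, relaxed molecules of the two sides. The fourth entry is a reaction energy of -23.4 kcal/mol at ωB97X-D/6-311+G(d,p)//B3LYP-D3(BJ)/def2-SVP in the gas phase, in electronic energy, between the separate, relaxed molecules of the two sides. The fifth is a reaction energy of -27.2 kcal/mol at M06-2X/def2-TZVP//B3LYP-D3(BJ)/def2-SVP in the gas phase, in electronic energy, between the separate, relaxed molecules of the two sides. The row closes with a reaction energy of -36.9 kcal/mol at PBE0-D3(BJ)/def2-TZVP//B3LYP-D3(BJ)/def2-SVP in the gas phase, in electronic energy, between the separate, relaxed molecules of the two sides.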